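`C=C[C:8]#[N+:7][O-:6].O=C/[CH:4]=[CH:1]/C(F)(F)F`

Start with the bonds, and take them by their labels. C8-C1 forms and O6-C4 forms; these two new bonds tie the partners into one molecule. C8-N7 drops to a double bond, and C1-C4 drops to a single bond. Now look at who brings what. One partner is `C=C[C:8]#[N+:7][O-:6]`: a vinyl group sits on C8, then comes the positively charged N7, then the negatively charged O6. The other is `O=C/[CH:4]=[CH:1]/C(F)(F)F`: C4 carries the aldehyde group and C1 carries the trifluoromethyl group. What do you get when both ends of the three-atom unit are joined to the two alkene carbons? A ring of five atoms, `C=C[C:8]1=[N:7][O:6][C@@H:4](C=O)[C@@H:1]1C(F)(F)F`, in which C8, N7, O6, C4 and C1 follow each other round the ring. The vinyl group stays on C8, the aldehyde group on C4 and the trifluoromethyl group on C1. At the transition state the reacting atoms likewise form a ring of five atoms, and the aldehyde's carbonyl group is s-cis to the reacting C1-C4 double bond.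

That is all the drawing tells you. Three things remain open. Where along the path does the transition state lie? How high is the barrier? How many stages does the bond change take?

You need two conventions to follow the path. For the energies: unless something else is named, an energy here is an electronic energy at B3LYP-D3(BJ)/def2-SVP in the gas phase, and a barrier is counted from the complex of the two partners. For the bonds: the bond orders are of Wiberg's kind, in the IAO basis.

Now walk from the reactant end. Where is the top? In the calculation the transition state lies at 35% of the stretch of the path in which the bonds change. Keep your eye on the two gaps that have to close, the carbon-carbon one and the oxygen-carbon one. At the summit the geometry is this: 35% into the stretch of the path in which the bonds change, the electronic energy at B3LYP-D3(BJ)/def2-SVP in the gas phase stands at 12.2 kcal/mol above the complex of the two partners; C8-C1 is 2.17 Å long (bond order 0.32), O6-C4 is 2.31 Å long (0.21). How is that position to be judged? Judged by how far the bond changes have come, the transition state is early.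

The height of the climb comes out as a barrier in electronic energy above the complex of the two partners at B3LYP-D3(BJ)/def2-SVP in the gas phase that comes to 12.2 kcal/mol. A second energy evaluation on the same geometry yields a barrier in electronic energy above the complex of the two partners at ωB97M-V/def2-TZVP//B3LYP-D3(BJ)/def2-SVP in the gas phase that comes to 15.5 kcal/mol.

Next, the question of stages. Is there a pause anywhere on the way? Along the path the bonds change in one stage. You can also mark each new bond by its midpoint. For the carbon-carbon bond, C8-C1 reaches half of its change at 46% of the stretch of the path in which the bonds change. For the oxygen-carbon bond, O6-C4 reaches half of its change at 60% of that stretch.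

Go on past the summit toward the product end, and look again at the same two distances, at their bond orders, and at where the energy stands relative to the starting complex. What does the ring look like there? The computed path shows that 74% into the stretch of the path in which the bonds change, the electronic energy at B3LYP-D3(BJ)/def2-SVP in the gas phase stands at 6.5 kcal/mol below the complex of the two partners; C8-C1 is 1.68 Å long (bond order 0.85), O6-C4 is 1.93 Å long (0.60).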